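In `C[Si](C)(C)C[C@@H:9]1[CH:7]=[CH:6][S:8]1>>C[Si](C)(C)C/[CH:9]=[CH:7]/[CH:6]=[S:8]`, the reacting carbon C9 carries one hydrogen and a trimethylsilylmethyl group, S8 carries no substituent, and C6 and C7 carry one hydrogen each. As drawn, from left to right, this step is a four-electron ring opening of a 2H-thiete. The reactant, `C[Si](C)(C)C[C@@H:9]1[CH:7]=[CH:6][S:8]1`, is a four-membered ring of one sulfur and three carbons, with C6 and C7 joined by its double bond and C9 as its stereocentre. The product, `C[Si](C)(C)C/[CH:9]=[CH:7]/[CH:6]=[S:8]`, is an open chain, an unsaturated thioaldehyde with sulfur at the C6 end and the silicon-bearing methylene on C9. S8-C9 breaks, and the ring is lost with it. C7-C9 rises to a double bond, drawn trans. S8-C6 rises to a double bond, the thiocarbonyl group of the product. C6-C7 drops to a single bond. No pair of atoms unbonded in the reactant is bonded in the product. Electronic energies in the gas phase are used throughout; by reaction energy is meant the difference between the reactant and the product, each at its lowest located minimum; one set of geometries, optimised at B3LYP-D3(BJ)/def2-SVP, serves both levels. The reaction energy of this step is -9.1 kcal/mol at M06-2X/def2-TZVP, -7.5 kcal/mol at ωB97M-V/def2-TZVP; the shift is +1.6 kcal/mol. In this class, with 106 steps counted, shifts run from +0.6 kcal/mol to +2.1 kcal/mol in eight cases of ten, with a median of +1.4 kcal/mol; this step is among those counted and lies inside that span. Given a further step of the class, add 1.4 kcal/mol to its reaction energy at M06-2X/def2-TZVP to estimate the one at ωB97M-V/def2-TZVP, allowing 0.8 kcal/mol, as far as that span reaches from the median; that margin is on the change of level alone; 0.8 kcal/mol of margin on a median of 1.4 kcal/mol is more than half: what carries to a further step is the direction of the shift more than its size. This step by the rule: -9.1 kcal/mol plus 1.4 kcal/mol comes to -7.7 kcal/mol; at ωB97M-V/def2-TZVP the calculation gives -7.5 kcal/mol, 0.2 kcal/mol away, inside the margin; without the median shift the two values lie 1.6 kcal/mol apart.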